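Let us start with what is drawn on the board. The dipole `Br[C:4]#[N+:8][O-:3]` is a chain of three reacting atoms, C4, N8 and O3, with a bromine on C4 and the formal negative charge on O3. The alkene `CC/[CH:9]=[CH:2]/[N+](=O)[O-]` carries an ethyl group on C9 and a nitro group on C2. In the product `CC[C@@H:9]1[C:4](Br)=[N:8][O:3][C@H:2]1[N+](=O)[O-]` we see two new bonds: C4-C9 forms and O3-C2 forms. The reacting atoms close a ring of five at the transition state.

How high is the climb? The forecaster reasoned that the bromine makes the dipole seek electrons and, probably mistakenly, that this should help its contact with the ethyl-bearing carbon, which is in fact the electron-poor end of the nitroalkene. It also thought that nitro group and bromine pull the orbitals of both partners down, so the two would be poorly paired. The forecaster concluded that the barrier should stay in the usual range of this family of cycloadditions. For the reaction energy, the forecaster argued that two pi bonds are traded for two sigma bonds, which should release a great deal of energy. It expected the lost conjugation between alkene and nitro group to take a little of that back.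

Now we need a convention: unless something else is named, an energy here is an electronic energy at ωB97M-V/def2-TZVP on geometries from B3LYP-D3(BJ)/def2-SVP in the gas phase, and a barrier is counted from the separated molecules. With that fixed, the saddle point stands at a barrier in electronic energy above the separated molecules at ωB97M-V/def2-TZVP//B3LYP-D3(BJ)/def2-SVP in the gas phase that comes to 10.4 kcal/mol. On the height of the climb, the blind forecast of 13.0 kcal/mol for the barrier in electronic energy above the separated molecules at ωB97M-V/def2-TZVP//B3LYP-D3(BJ)/def2-SVP in the gas phase lies 2.6 kcal/mol over the calculated value. Across the whole step the calculation finds a -56.9 kcal/mol reaction energy in electronic energy between the separate, relaxed molecules of the two sides at ωB97M-V/def2-TZVP//B3LYP-D3(BJ)/def2-SVP in the gas phase. The blind forecast of -43.0 kcal/mol for the reaction energy in electronic energy between the separate, relaxed molecules of the two sides at ωB97M-V/def2-TZVP//B3LYP-D3(BJ)/def2-SVP in the gas phase lies 13.9 kcal/mol over the calculated value.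

Next we move the starting point of the count. The two partners form a complex on their way in, and from it we get a barrier in electronic energy above the complex of the two partners at ωB97M-V/def2-TZVP//B3LYP-D3(BJ)/def2-SVP in the gas phase that comes to 13.9 kcal/mol. At the geometry's own level, counted from the complex of the two partners the barrier in electronic energy at B3LYP-D3(BJ)/def2-SVP in the gas phase is 5.1 kcal/mol higher than counted from the separated molecules. The depth of the complex is no sharp number here: in a double-zeta basis close partners borrow each other's basis functions, and that lowers both the complex and the transition state by a few kcal/mol against the separated molecules.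

Then we keep the geometries and change the level: with the saddle point and the minima on both sides kept as optimised at B3LYP-D3(BJ)/def2-SVP, the barrier in electronic energy above the separated molecules in the gas phase comes to 5.5 kcal/mol at B3LYP-D3(BJ)/def2-SVP, 13.7 kcal/mol at M06-2X/def2-TZVP, 7.9 kcal/mol at PBE0-D3(BJ)/def2-TZVP, 10.3 kcal/mol at ωB97X-D/def2-SVP and 10.4 kcal/mol at ωB97M-V/def2-TZVP. Against the geometry's own level, going from B3LYP-D3(BJ)/def2-SVP to PBE0-D3(BJ)/def2-TZVP//B3LYP-D3(BJ)/def2-SVP, in electronic energy in the gas phase, raises the barrier, counted from the separated molecules, by 2.4 kcal/mol. Likewise, going from B3LYP-D3(BJ)/def2-SVP to ωB97X-D/def2-SVP//B3LYP-D3(BJ)/def2-SVP, in electronic energy in the gas phase, raises the barrier, counted from the separated molecules, by 4.8 kcal/mol. Finally, going from B3LYP-D3(BJ)/def2-SVP to M06-2X/def2-TZVP//B3LYP-D3(BJ)/def2-SVP, in electronic energy in the gas phase, raises the barrier, counted from the separated molecules, by 8.2 kcal/mol.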